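`O=[CH:7][C@@H:4](O)[CH:2]=[CH2:8]`

Let me read the structures as drawn. C4 carries a hydroxyl group, a hydrogen and the formyl carbon C7. Its fourth neighbour is C2, and C2 is doubly bonded to the terminal methylene carbon C8. So the formyl group and the alkene both stand on the same carbon, C4, which also holds the hydroxyl group.

The reaction as drawn is `O=[CH:7][C@@H:4](O)[CH:2]=[CH2:8]>>O=[CH:7][CH2:8]/[CH:2]=[CH:4]\O`.

I compare the two sides. The formyl group still has its oxygen on C7. The hydroxyl group still stands on C4. In the product C7 is bonded to C8, and C8 is a methylene between C7 and C2. I count hydrogens. Each of the four carbons keeps its own, so no hydrogen moves.

That fixes the bookkeeping. C7-C8 forms. C4-C7 breaks. C4-C2 rises to a double bond. C2-C8 drops to a single bond. So one group has moved from one end of a three-carbon unit to the other, and the double bond has shifted the opposite way. C4 is a stereocentre in the reactant as drawn, and that stereocentre is gone in the product. At the transition state the reacting atoms form a ring of four atoms: C2, C4, C7 and C8.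

What would one expect from this with only the drawings in hand? I take the forecaster's line. The forecaster reasoned that no easy allowed pericyclic route would be open here. It expected the shift to pass through a four-center arrangement with C7 bound loosely to both C4 and C8. The forecaster thought the hydroxyl group on C4 should help as C4-C7 lengthens. It reasoned that the carbonyl oxygen could accept density as well. Even so, the four-center geometry should enforce poor overlap, and the forecaster expected a costly shift.

The forecaster expected cleavage of C4-C7 to run ahead of formation of C7-C8, because the new bond would have to form at a distant terminus. The forecaster judged the reaction to be roughly thermoneutral. It reasoned that the transition state should lie near the middle of the path. It expected a single continuous descent from there, with one stage and no pause.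

Now I walk the path from the reactant end. Energies are given in electronic energy at B3LYP-D3(BJ)/def2-SVP in the gas phase, unless something else is named, and a barrier is counted from the minimum at the reactant end of the path. The charges are IAO charges and the bond orders are of Wiberg's kind, in the IAO basis. Two bonds carry the story, the one that forms and the one that breaks, so I watch those two at each stop.

My opening stop lies near the start of the stretch. I want the two distances and the energy there. At 1% of the stretch of the path in which the bonds change the electronic energy at B3LYP-D3(BJ)/def2-SVP in the gas phase is 17.8 kcal/mol above the minimum at the reactant end of the path, with C7-C8 at 2.50 Å (bond order 0.08), C4-C7 at 1.57 Å (0.91).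

Next question: where does the top of the path lie? The transition state comes at 49% of the stretch of the path in which the bonds change. The blind forecast that the transition state would be central holds: judged by how far the bond changes have come, the transition state is central.

How high is that top? The calculation gives a barrier of 56.3 kcal/mol in electronic energy above the minimum at the reactant end of the path at B3LYP-D3(BJ)/def2-SVP in the gas phase. Beside it stands a barrier of 59.4 kcal/mol in electronic energy above the minimum at the reactant end of the path at ωB97M-V/def2-TZVP//B3LYP-D3(BJ)/def2-SVP in the gas phase. The blind forecast of 38.0 kcal/mol for the barrier in electronic energy above the minimum at the reactant end of the path at B3LYP-D3(BJ)/def2-SVP in the gas phase was 18.3 kcal/mol too low.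

Now I take each bond on its own, at the place where it passes the middle of its change. C4-C7 is half changed at 45% of the stretch of the path in which the bonds change. C7-C8 is half changed at 54% of that stretch.

Do the two bonds change together or one after the other? The blind forecast that C4-C7 would change before C7-C8 along the path has the numbers leaning in its favour: they put C4-C7 ahead, though not by enough on every measure for a firm call.

I stop once more just past the top, with the same two distances in view. At 51% of the stretch of the path in which the bonds change the electronic energy at B3LYP-D3(BJ)/def2-SVP in the gas phase is 56.2 kcal/mol above the minimum at the reactant end of the path, with C7-C8 at 2.05 Å (bond order 0.46), C4-C7 at 2.03 Å (0.42). The point at 51% of that stretch is not the path's end: its energy stands 64.0 kcal/mol above the minimum at the product end of the path. The step has a reaction energy of -7.8 kcal/mol in electronic energy between the minima at the two ends of the path at B3LYP-D3(BJ)/def2-SVP in the gas phase. At this level and between these minima, the step runs further downhill than the forecaster's guess of a roughly thermoneutral reaction. The blind forecast that the path would run in one stage holds: the path has a single stage.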